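`O=[S@@:7]1[O:8][CH2:6][CH:4]=[CH:3][C@@H:5]1c1ccc(C(F)(F)F)cc1`

In the reaction as drawn, C5 carries one hydrogen and a phenyl ring with a trifluoromethyl group para to the point of attachment, S7 carries an exocyclic oxo oxygen, and C6 is a methylene: `O=[S@@:7]1[O:8][CH2:6][CH:4]=[CH:3][C@@H:5]1c1ccc(C(F)(F)F)cc1>>O=[S:7]=[O:8].FC(F)(F)c1ccc(/[CH:5]=[CH:3]\[CH:4]=[CH2:6])cc1`. The step drawn here, read from left to right, is a retro-hetero-Diels-Alder loss of sulfur dioxide from a sultine to a diene.

The reactant `O=[S@@:7]1[O:8][CH2:6][CH:4]=[CH:3][C@@H:5]1c1ccc(C(F)(F)F)cc1` is a six-membered ring that runs S7, O8, C6, C4, C3, C5 and back to S7. Sulfur is bonded to the ring oxygen O8, to the exocyclic oxygen and to C5. Both S7 and C5 are drawn as stereocentres. The aryl-bearing carbon C5 is thus bonded directly to sulfur, while the methylene C6 stands between O8 and the alkene carbon C4. The ring double bond is C3-C4, and C3 and C4 each carry one hydrogen. The aryl ring and its trifluoromethyl group take part in none of the bond changes.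

Two ring bonds break in this step: C5-S7 and C6-O8. C5-C3 rises to a double bond, C4-C6 rises to a double bond, and C3-C4 drops to a single bond. O8-S7 rises to a double bond. One product is sulfur dioxide, `O=[S:7]=[O:8]`, where S7 now bears two doubly bonded oxygens and no carbon. The other is the open-chain diene `[CH2:6]=[CH:4]/[CH:3]=[CH:5]\c1ccc(C(F)(F)F)cc1`, with a terminal methylene at C6 and the aryl group on C5, drawn cis to C4 across the new double bond at C3.

On geometries from B3LYP-D3(BJ)/def2-SVP throughout: electronic energies in the gas phase, with barriers from the reactant at its lowest located minimum. 31.2 kcal/mol at M06-2X/def2-TZVP, 31.7 kcal/mol at ωB97M-V/def2-TZVP: this step's barrier moves by +0.5 kcal/mol between the two. Of its class 78 steps are computed alike: for them that move has a median of -0.1 kcal/mol, and eight of ten lie between -0.9 kcal/mol and +0.5 kcal/mol: this step lies at the upper edge of that span. The class's median move, -0.1 kcal/mol, is small: what counts on a next step of this class computed alike is the allowance: the barrier at M06-2X/def2-TZVP with the median added came within 0.8 kcal/mol of the barrier at ωB97M-V/def2-TZVP in eight of ten or more of these steps. For this step the sum is 31.1 kcal/mol and the barrier at ωB97M-V/def2-TZVP 31.7 kcal/mol: 0.6 kcal/mol apart, within the allowance.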